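In the reactant `C[C@@H:7]1[C:4](=[O:9])[CH2:1][CH:3]=[C:5]1c1cccc(C(F)(F)F)c1`, a methyl group sits on C7 and an aryl ring bearing a trifluoromethyl group sits on C5, while the carbonyl carbon C4 carries O9 and is bonded to C7 and to the methylene carbon C1. The whole step is drawn as `C[C@@H:7]1[C:4](=[O:9])[CH2:1][CH:3]=[C:5]1c1cccc(C(F)(F)F)c1>>C/[CH:7]=[C:5](\c1cccc(C(F)(F)F)c1)[CH:3]=[CH2:1].[C-:4]#[O+:9]`. The step drawn here, read from left to right, is a cheletropic loss of carbon monoxide from a cyclic ketone to a diene. The reactant is a five-membered cyclic ketone with one carbon-carbon double bond in the ring. On the product side stand two separate molecules: the open-chain diene `[CH2:1]=[CH:3]/[C:5](=[CH:7]/C)c1cccc(C(F)(F)F)c1` and carbon monoxide `[C-:4]#[O+:9]`. Two bonds break, C7-C4 and C1-C4, and these are the two carbon-carbon bonds of C4. Every bond on the product side joins atoms that are already bonded in the reactant. C7-C5 rises to a double bond and C3-C1 rises to a double bond, while C5-C3, the ring double bond, drops to a single bond. C4-O9 is a double bond in the ketone and is drawn as a triple bond in carbon monoxide, with a formal negative charge on C4 and a formal positive charge on O9. C7 is a stereocentre in the reactant, with one hydrogen beside its methyl group; in the diene, the methyl group on C7 and the aryl ring on C5 are drawn on the same side of C7-C5. C1 is the methylene end of the diene.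

Everything here is at B3LYP-D3(BJ)/def2-SVP in the gas phase, the geometries and harmonic frequencies too; the class is one in which one molecule becomes two; a reaction energy here is the product side's energy less the reactant side's, taken between the separate, relaxed molecules of the two sides. A correction of -4.3 kcal/mol leads from this step's reaction energy of 30.3 kcal/mol in electronic energy to 26.0 kcal/mol with zero-point energy. Zero-point energy is what vibrations hold even at absolute zero; two molecules made from one have fewer vibrations together than the one had. Leaving the class aside and counting all 8,144 computed steps in which one molecule becomes two, none larger than 24 non-hydrogen atoms, the correction has a median of -3.8 kcal/mol, and four in five lie between -5.0 kcal/mol and -2.4 kcal/mol; where no class is known, take 3.8 kcal/mol off the electronic reaction energy and keep a margin of 1.4 kcal/mol. In this class by itself 454 steps are counted: a median correction of -4.1 kcal/mol, with four in five from -4.3 kcal/mol to -3.8 kcal/mol; this step lies at the lower end of that range. For a further step of the class: take 4.1 kcal/mol off its electronic reaction energy to obtain the one with zero-point energy; margin 0.3 kcal/mol, that range's farthest reach from its median; neither margin says how accurate a reaction energy is at this level: each measures the spread of the correction. The coarser rule, worked on this step, gives 26.5 kcal/mol where the calculation has 26.0 kcal/mol: 0.5 kcal/mol apart, inside the coarser rule's margin of 1.4 kcal/mol. With the class known, 30.3 kcal/mol less 4.1 kcal/mol comes to 26.2 kcal/mol, which leaves 0.2 kcal/mol to the computed 26.0 kcal/mol, inside the class's margin of 0.3 kcal/mol; of the two the class's rule lands nearer. On the same geometries the more reliable ωB97M-V/def2-TZVP gives this step an electronic reaction energy of +25.0 kcal/mol.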